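On seeing `C/[N:3]=[C:2](C)/[CH:8]=[C:9](/C)[O:5][C:4](=O)c1ccncc1>>C[N:3](/[C:2](C)=[CH:8]\[C:9](C)=[O:5])[C:4](=O)c1ccncc1`, the forecaster thought of the acyl carbon C4 and of the nitrogen N3 at the other end of the chain. The step drawn here, read from left to right, is a 1,5-shift of an acyl group from oxygen to nitrogen.

What do the drawn structures hold? In the reactant, C4 carries the pyridine ring and a carbonyl oxygen and is bonded to O5. O5 is bonded to C9, and the chain runs on through C8 and C2 to N3. Each of C9, C2 and N3 bears a methyl group. On the way to the product, N3-C4 forms and O5-C4 breaks. C2-C8 rises to a double bond, C9-O5 rises to a double bond, N3-C2 drops to a single bond, and C8-C9 drops to a single bond.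

How should the atoms move? The forecaster reasoned that the nitrogen lone pair would attack C4 as the bond to O5 loosened. It concluded that the imine and the enol of the bridge would rearrange in the same event. It expected one concerted passage with no discrete tetrahedral species on the way.

How high should the barrier be? The forecaster reasoned that the electron-poor pyridine ring would make C4 a better electrophile. It assumed that no solvent or catalyst would be there to ease the charge on the carbonyl oxygen. That absence should keep the barrier up, while the electron-poor ring should pull it down somewhat. The forecaster concluded with a single figure from these two pulls.

Where on the path should the transition state stand, and how long should its two partial bonds be? The forecaster reasoned that the product would be the more stable isomer. It argued that a strong ketone carbonyl would pay for the departure of O5. That driving force should shift the transition state somewhat toward the reactant side. The forecaster reasoned that the closed ring of reacting atoms would keep both partial bonds at comparable lengths. It concluded that the transition state would be central. The forecaster expected the forming N3-C4 bond to be slightly longer than the breaking O5-C4 bond.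

Now the calculation. Energies are given in electronic energy at PBE0-D3(BJ)/def2-TZVP//B3LYP-D3(BJ)/def2-SVP in the gas phase, unless something else is named, and a barrier is counted from the reactant at its lowest located minimum. The step as a whole has a reaction energy of -10.5 kcal/mol in electronic energy between the separate, relaxed molecules of the two sides at PBE0-D3(BJ)/def2-TZVP//B3LYP-D3(BJ)/def2-SVP in the gas phase.

How high is the barrier? The calculation gives a barrier in electronic energy above the reactant at its lowest located minimum at PBE0-D3(BJ)/def2-TZVP//B3LYP-D3(BJ)/def2-SVP in the gas phase that comes to 3.7 kcal/mol. The blind forecast of 27.0 kcal/mol for the barrier in electronic energy above the reactant at its lowest located minimum at PBE0-D3(BJ)/def2-TZVP//B3LYP-D3(BJ)/def2-SVP in the gas phase lies 23.3 kcal/mol over the calculated value.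

How long are the two bonds to C4? The optimised structure has an N3-C4 distance of 1.87 Å at the transition state. The forecast of 1.95 Å for N3-C4 is 0.08 Å longer than the calculated value and counts as a hit. The path closes with an N3-C4 distance of 1.41 Å at the product end of the path. The bond on the other side of C4 begins with an O5-C4 distance of 1.37 Å at the reactant end of the path and reaches an O5-C4 distance of 1.50 Å at the transition state. The forecast of 1.85 Å for O5-C4 is 0.35 Å longer than the calculated value.

What do the atoms around C4 carry? By bond order is meant the Wiberg bond order in the IAO basis, by charge the IAO charge, at B3LYP-D3(BJ)/def2-SVP. The path opens with N3 with a charge of -0.30 e at the reactant end of the path, O5 with a charge of -0.33 e and C4 with a charge of 0.53 e. Next come N3 with a charge of -0.20 e at the transition state, O5 with a charge of -0.35 e and C4 with a charge of 0.50 e.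

How far have the bonds come? The two bonds to C4 appear as N3-C4 with a bond order of 0.44 and O5-C4 with a bond order of 0.75. Along the chain, the optimised structure has C2-C8 with a bond order of 1.19 and C9-O5 with a bond order of 1.18. The remaining two bonds of the chain show N3-C2 with a bond order of 1.62 and C8-C9 with a bond order of 1.56. N3-C4 stands at 39% of its change in bond order. O5-C4 stands at 24% of its change in bond order. The two forming and breaking bonds have made 31% of their change in bond order on average. The blind forecast that the transition state would be central does not hold: this is an early transition state.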